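The ring in which the bonds change has five atoms, and the reaction as drawn is `C[C:5]#[N+:4][O-:1].C[N:3]=[C:7]=O>>C[c:5]1[n:4][o:1][n:3](C)[c:7]1=O`. Three of the five come from the one partner, `C[C:5]#[N+:4][O-:1]`: O1, N4 and C5, with a methyl group on C5. The other two come from `C[N:3]=[C:7]=O`: N3, which carries a methyl group, and C7, which carries the oxygen of the carbonyl group in the drawn product. As drawn, from left to right, this step is a 1,3-dipolar cycloaddition of a nitrile oxide to an isocyanate. This way round at the carbon-nitrogen double bond is computed here as a rival to the others; whether partners of these two kinds take it in an experiment is not said here.

In the drawn product, C5 is bonded to C7, and O1 to N3. Those are the two bonds that form, C5-C7 and O1-N3, and with them the ring closes. O1 then stands between N4 and N3, and C7 between C5 and N3.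

The account now turns to numbers. Unless something else is named, an energy here is an electronic energy at B3LYP-D3(BJ)/def2-SVP in the gas phase, and a barrier is counted from the complex of the two partners. By bond order is meant the Wiberg bond order in the IAO basis, by charge the IAO charge.

The atoms to watch are C5 and C7, then O1 and N3. Where do C5-C7 and O1-N3 stand on the climb to the transition state? 25% into the stretch of the path in which the bonds change, the electronic energy at B3LYP-D3(BJ)/def2-SVP in the gas phase stands at 35.8 kcal/mol above the complex of the two partners; C5-C7 is 2.00 Å long (bond order 0.30), O1-N3 is 2.34 Å long (0.10).

With two new bonds in one ring, a question of sequence comes up. Do C5-C7 and O1-N3 change together, or one after the other? Along the path C5-C7 changes before O1-N3. C5-C7 is half changed at 37% of the stretch of the path in which the bonds change, and O1-N3 is half changed at 58% of that stretch. The path runs in one stage.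

Next comes the saddle point of the path. Where does the transition state lie? The transition state lies at 39% of the stretch of the path in which the bonds change. What are C5-C7 and O1-N3 like at that place? 39% into the stretch of the path in which the bonds change, the electronic energy at B3LYP-D3(BJ)/def2-SVP in the gas phase stands at 39.5 kcal/mol above the complex of the two partners; C5-C7 is 1.81 Å long (bond order 0.53), O1-N3 is 2.24 Å long (0.23).

How high is that transition state? The calculation puts the climb to it at a barrier of 39.5 kcal/mol in electronic energy above the complex of the two partners at B3LYP-D3(BJ)/def2-SVP in the gas phase. Beside it stands a barrier of 44.2 kcal/mol in electronic energy above the complex of the two partners at ωB97M-V/def2-TZVP//B3LYP-D3(BJ)/def2-SVP in the gas phase.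

Which of C5-C7 and O1-N3 has come further at that transition state? At the transition state, C5-C7 is further along than O1-N3. And how far have the two forming bonds come by the measure of bond order? The two forming bonds have made 38% of their change in bond order at the transition state, on average: by that measure (under 40% early, over 60% late) it is early; where it lies on the way, in per cent of the stretch, is another measure.

One stretch of the path remains beyond the transition state. How do C5-C7 and O1-N3 stand on the way down from there? 98% into the stretch of the path in which the bonds change, the electronic energy at B3LYP-D3(BJ)/def2-SVP in the gas phase stands at 6.3 kcal/mol above the complex of the two partners; C5-C7 is 1.48 Å long (bond order 0.99), O1-N3 is 1.58 Å long (0.87). The point at 98% of that stretch is not the path's end: its energy stands 8.6 kcal/mol above the minimum at the product end of the path. The whole step has a reaction energy of -2.3 kcal/mol in electronic energy between the minima at the two ends of the path at B3LYP-D3(BJ)/def2-SVP in the gas phase.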